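In `[BH3-:1][NH3+:3].C[C:8](C(F)(F)F)=[O:9]>>[BH2:1][NH2:3].C[C@@H:8](C(F)(F)F)[OH:9]`, the bonds to be made are H3-O9 and H1-C8, and the bonds to be broken are H3-N3 and B1-H1. The left side holds two molecules. Ammonia borane, `[BH3-:1][NH3+:3]`, has B1 and N3 joined by a single line, three hydrogens on each of them, a formal negative charge on B1 and a formal positive charge on N3. H3 is one of the hydrogens on N3, and H1 is one of the hydrogens on B1. The ketone `C[C:8](=[O:9])C(F)(F)F` has C8 joined to a methyl group, to a trifluoromethyl group and, by a double bond, to O9. On the right side stand the aminoborane `[BH2:1][NH2:3]` and the alcohol `C[C@H:8]([OH:9])C(F)(F)F`. The two hydrogens thus come from different atoms of one molecule and arrive on different atoms of the other: the nitrogen end delivers H3 to oxygen, and the boron end delivers H1 to carbon. C8-O9 drops to a single bond, C8 then bears four different groups, and the alcohol is drawn with a defined configuration at C8. On the right side B1 and N3 carry no formal charge, each keeps two hydrogens, and B1-N3 is again drawn as a single line. The drawing names the bonds that change and is silent on their timing. This discussion stays with one saddle point, the one that connects these two pairs of molecules.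

Energies are electronic, at B3LYP-D3(BJ)/def2-SVP; the barrier is counted from the complex of the two partners; each number in a solvent rests on single points at the gas-phase geometries and is set against the gas phase; 0.5 kcal/mol or less counts as about the same. For this saddle point the calculation finds a barrier of 6.5 kcal/mol in the gas phase. Acetonitrile raises the barrier by 2.4 kcal/mol in the conductor-like model and raises it by 4.0 kcal/mol in SMD. The methyl group and the trifluoromethyl group stay on C8 on both sides of the arrow. Toluene raises the barrier by 1.3 kcal/mol in the conductor-like model and raises it by 1.8 kcal/mol in SMD. O9 is bonded to C8 alone in the ketone and to C8 and the former H3 in the alcohol. Acetonitrile leaves the barrier 1.1 kcal/mol above where toluene leaves it, both in the conductor-like model. The charges are IAO charges. The named atoms as drawn are B1, N3, H3, H1, C8 and O9, and at them H3-O9 and H1-C8 form, H3-N3 and B1-H1 break, and C8-O9 drops to a single bond. Signs aside, the named atoms bear 0.12 e less charge at the transition state than at the reactant end of the path. Take 100 steps computed alike whose named atoms bear over 0.10 e less charge, signs aside, at the transition state: acetonitrile in the conductor-like model lowers the barrier in 31 of them, leaves it about the same in 35 and raises it in 34; this step is among the 34 with the higher barrier; in SMD acetonitrile raises this step's barrier.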